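`C1CC1[C:3]#[N+:8][O-:6].C[C:5]1=[CH:2]C1`

As drawn, C3 of `C1CC1[C:3]#[N+:8][O-:6]` carries a cyclopropyl group, the sole substituent of this molecule, cyclopropyl nitrile oxide. C3 is triply bonded to N8, which bears a formal positive charge, and N8 is bonded to O6, which bears a formal negative charge. These three atoms make an unbranched chain, with the cyclopropyl group at its carbon end and nothing beyond the oxygen. The partner, `C[C:5]1=[CH:2]C1`, is methylcyclopropene: a three-membered ring with a double bond between C2 and C5. C5 carries a methyl group and C2 carries a hydrogen atom. The third ring atom, an unlabelled methylene carbon, is bonded to both of them. The two alkene carbons therefore differ as drawn, one bearing the methyl group and the other the hydrogen atom.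

In the reaction, C3-C2 forms and O6-C5 forms, attaching the carbon end of the chain to the hydrogen-bearing alkene carbon and the oxygen end to the methyl-bearing one. C3-N8 drops to a double bond, and C2-C5 drops to a single bond. At the transition state the reacting atoms form a ring of five atoms.

The product, `C[C@:5]12C[C@H:2]1[C:3](C1CC1)=[N:8][O:6]2`, is bicyclic. Its five-membered ring runs through C5, C2, C3, N8 and O6, and it shares one edge, the bond between C2 and C5, with the three-membered ring that remains from the partner. The cyclopropyl group stays on C3, which is doubly bonded to N8. The methyl group stays on C5, which also carries O6, and the hydrogen atom stays on C2. The methylene carbon still bridges these two atoms, both of which are drawn as stereocentres.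

A card of this reaction's class is counted over 54 reactions that we have computed ourselves, each with a path that joins its two ends; each is, as drawn, a 1,3-dipolar cycloaddition of a nitrile oxide to an alkene; all of them pair a nitrile oxide with a cyclopropene. A barrier counts from the separated molecules; all energies are electronic, at ωB97M-V/def2-TZVP//B3LYP-D3(BJ)/def2-SVP in the gas phase. On the card the middle eight tenths of the barriers run from 8.6 kcal/mol to 12.7 kcal/mol, around a median of 9.7 kcal/mol. As an estimate for a member left out, the median of the others has a mean absolute error of 1.4 kcal/mol; for 70% of the members it lies within two kcal/mol. Left out in its turn, this reaction is given 9.7 kcal/mol. Its calculated barrier is 9.8 kcal/mol. Among the card's barriers this one lies inside the span that holds eight of ten. The estimate is 0.1 kcal/mol too low; this miss is smaller than the card's mean error, 1.4 kcal/mol. At the saddle point, C3-C2: between 2.26 Å and 2.31 Å in eight of ten of the card's reactions, 2.28 Å by the card's estimate, 2.27 Å in the calculation; O6-C5: between 2.35 Å and 2.52 Å in eight of ten of the card's reactions, 2.43 Å by the card's estimate, 2.45 Å in the calculation. As judged by how far its bonds have changed, the saddle point is early.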